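Study notes, azide plus alkyne. The reaction as drawn: `Fc1ccc([N:8]=[N+:7]=[N-:5])cc1.c1coc(C[C:2]#[CH:1])n1>>Fc1ccc(-[n:8]2[n:7][n:5][cH:1][c:2]2Cc2ncco2)cc1`. N8 is the azide nitrogen that carries the fluorinated aryl ring, with the fluorine para to it. N7 is the central nitrogen and N5 the terminal one. C1 is the alkyne end and bears only hydrogen. C2 is the internal alkyne carbon, and a methylene links it to the oxazole ring. The new bonds are N8-C2 and N5-C1. In the product the aryl ring and the oxazolylmethyl group sit on neighbouring ring atoms, N8 and C2. The product ring has five members, three of them nitrogen.

The step drawn here, read from left to right, is a 1,3-dipolar cycloaddition of an azide to an alkyne.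

The forecaster reasoned that the distant fluorine would hardly touch the azide's frontier orbitals. It reasoned that the methylene spacer would leave an ordinary unactivated terminal alkyne. The forecaster expected a large orbital gap with no strong donor or acceptor on either partner. The forecaster assumed a plain uncatalysed barrier for an aryl azide and an alkyl alkyne, plus a small penalty for the neighbouring groups. It reasoned that the reaction energy would come from trading an alkyne pi bond and the azide's cumulated system for two sigma bonds and the new ring. The forecaster expected the neighbouring groups to cost a slight part of that stabilisation.

Now the actual count. Energies are given in electronic energy at ωB97M-V/def2-TZVP//B3LYP-D3(BJ)/def2-SVP in the gas phase and a barrier is counted from the separated molecules, unless something else is named. The calculation finds a 17.4 kcal/mol barrier above the separated molecules, in electronic energy at ωB97M-V/def2-TZVP//B3LYP-D3(BJ)/def2-SVP in the gas phase. The blind forecast of 26.0 kcal/mol for the barrier in electronic energy above the separated molecules at ωB97M-V/def2-TZVP//B3LYP-D3(BJ)/def2-SVP in the gas phase proved 8.6 kcal/mol too high.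

Now up the ladder of energy kinds. The next rung is an 18.4 kcal/mol barrier above the separated molecules, in electronic energy with zero-point energy at ωB97M-V/def2-TZVP//B3LYP-D3(BJ)/def2-SVP in the gas phase. The rung after that is an 18.0 kcal/mol barrier above the separated molecules, in enthalpy at ωB97M-V/def2-TZVP//B3LYP-D3(BJ)/def2-SVP in the gas phase. Free energy then stands at a 31.5 kcal/mol barrier above the separated molecules, in free energy (harmonic, 1 atm) at ωB97M-V/def2-TZVP//B3LYP-D3(BJ)/def2-SVP in the gas phase.

Low modes after Grimme: each vibration's entropy lies between that of a harmonic oscillator and that of a free rotor, the softer the vibration the closer to the rotor, while zero-point energy and enthalpy stay harmonic. That treatment gives a 32.6 kcal/mol barrier above the separated molecules, in free energy (low modes after Grimme, 1 atm) at ωB97M-V/def2-TZVP//B3LYP-D3(BJ)/def2-SVP in the gas phase. Switching the standard state on the harmonic route gives a 29.6 kcal/mol barrier above the separated molecules, in free energy (harmonic, 1 M) at ωB97M-V/def2-TZVP//B3LYP-D3(BJ)/def2-SVP in the gas phase. The low-mode version of that one is a 30.7 kcal/mol barrier above the separated molecules, in free energy (low modes after Grimme, 1 M) at ωB97M-V/def2-TZVP//B3LYP-D3(BJ)/def2-SVP in the gas phase.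

So far the zero has been the separated molecules. The other zero on offer is the complex of the two partners. From that zero comes a 24.1 kcal/mol barrier above the complex of the two partners, in electronic energy at ωB97M-V/def2-TZVP//B3LYP-D3(BJ)/def2-SVP in the gas phase. The free-energy counterpart is a 26.4 kcal/mol barrier above the complex of the two partners, in free energy (harmonic, 1 M) at ωB97M-V/def2-TZVP//B3LYP-D3(BJ)/def2-SVP in the gas phase. Counted from the complex of the two partners the barrier in electronic energy at B3LYP-D3(BJ)/def2-SVP in the gas phase is 8.8 kcal/mol higher than counted from the separated molecules. The depth of the complex is no sharp number here: in a double-zeta basis close partners borrow each other's basis functions, and that lowers both the complex and the transition state by a few kcal/mol against the separated molecules.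

Last, where the step leads. The step has a reaction energy of -66.9 kcal/mol between the minima at the two ends of the path, in electronic energy at ωB97M-V/def2-TZVP//B3LYP-D3(BJ)/def2-SVP in the gas phase. It also has a reaction energy of -65.2 kcal/mol between the minima at the two ends of the path, in electronic energy at B3LYP-D3(BJ)/def2-SVP in the gas phase. It likewise has a reaction energy of -73.6 kcal/mol between the separate, relaxed molecules of the two sides, in electronic energy at ωB97M-V/def2-TZVP//B3LYP-D3(BJ)/def2-SVP in the gas phase. The blind forecast of -58.0 kcal/mol for the reaction energy in electronic energy between the separate, relaxed molecules of the two sides at ωB97M-V/def2-TZVP//B3LYP-D3(BJ)/def2-SVP in the gas phase proved 15.6 kcal/mol too high.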